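We begin with what the forecaster has on the board: two structures and the bonds that change, at a named level and medium, and not one number of the calculation. It sees no saddle point, no energy and no distance. We write the step out in full: `Fc1ccccc1[C:3]#[N+:5][S-:1].CS[C:2]#[C:7]C>>CS[c:2]1[s:1][n:5][c:3](-c2ccccc2F)[c:7]1C`. The step drawn here, read from left to right, is a 1,3-dipolar cycloaddition of a nitrile sulfide to an alkyne. Partner A is `Fc1ccccc1[C:3]#[N+:5][S-:1]`, which bears S1, C3 and N5, and partner B is `C[C:7]#[C:2]SC`, which bears C2 and C7.

Let us read the drawing together. In partner A, C3 carries a fluorophenyl ring and is triply bonded to N5, and N5 is bonded to S1, which bears the formal negative charge. In partner B, C2 carries the methylthio group, C7 carries a methyl group, and a triple bond joins the two carbons. The new bonds are C3-C7 and S1-C2. The product holds a five-membered ring with sulfur and nitrogen side by side.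

The forecaster reasoned that the lone pairs of the methylthio group would push electron density onto C7. It reasoned that C7 would attack C3 as the electrophilic end of the dipole, and that S1 would close onto C2. The forecaster expected C3-C7 to be a partial carbon-carbon bond at the transition state. The forecaster expected S1-C2 to be the longer contact because a larger atom should have a longer equilibrium bond. The forecaster reasoned that the product ring would make the step strongly downhill, so the transition state should be early. The forecaster judged partner A a reactive dipole with a small frontier gap toward an electron-rich alkyne. It expected the barrier from the complex to be lower than for typical unactivated pairs of dipole and alkyne.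

Now we turn to the calculation, and to the distances. The optimised structure has C3-C7 measuring 2.31 Å at the transition state. The forecast of 2.20 Å for C3-C7 is 0.11 Å shorter than the calculated value and counts as a hit. On the sulfur side we find S1-C2 measuring 2.71 Å. The forecast of 2.60 Å for S1-C2 is 0.11 Å shorter than the calculated value and counts as a hit. For scale, we set beside these C3-C7 measuring 1.44 Å at the product end of the path and S1-C2 measuring 1.74 Å.

We want bond orders next. The bond orders are of Wiberg's kind, in the IAO basis and the charges are IAO charges, at B3LYP-D3(BJ)/def2-SVP. The bond order of C3-C7 at the transition state, 0.23, and that of S1-C2, 0.22, are about the same, and at the transition state, S1-C2 and C3-C7 are about equally far along. Within the two partners we find a bond order of 2.15 for C3-N5 at the transition state and a bond order of 2.46 for C7-C2. The two forming bonds have made 19% of their change in bond order on average, and along the path the bonds change in one stage. The blind forecast that the transition state would be early holds: this is an early transition state.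

Before any energy, we fix our convention on the board: energies are given in electronic energy at ωB97X-D/def2-TZVP//B3LYP-D3(BJ)/def2-SVP in the gas phase, unless something else is named, and a barrier is counted from the complex of the two partners. Then the frontier orbitals. The gap from the HOMO of partner B to the LUMO of partner A at B3LYP-D3(BJ)/def2-SVP, 3.7 eV, is smaller than the gap from the HOMO of partner A to the LUMO of partner B at B3LYP-D3(BJ)/def2-SVP, 6.0 eV. What do the partners pay to reach the saddle geometry? The electronic distortion energy of partner A at B3LYP-D3(BJ)/def2-SVP in the gas phase, 14.3 kcal/mol, is larger than that of partner B, 11.1 kcal/mol. Against this cost stands an electronic interaction energy of -16.5 kcal/mol between the two distorted partners at the transition state at B3LYP-D3(BJ)/def2-SVP in the gas phase. For the step as a whole, the calculation places a -74.3 kcal/mol reaction energy in electronic energy between the minima at the two ends of the path at ωB97X-D/def2-TZVP//B3LYP-D3(BJ)/def2-SVP in the gas phase.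

How high is the climb from the complex? With the saddle point and the minima on both sides kept as optimised at B3LYP-D3(BJ)/def2-SVP, the barrier in electronic energy above the complex of the two partners in the gas phase comes to 19.2 kcal/mol at B3LYP-D3(BJ)/def2-SVP, 19.0 kcal/mol at B3LYP-D3(BJ)/6-31G(d), 21.3 kcal/mol at M06-2X/6-31G(d), 20.5 kcal/mol at ωB97M-V/def2-TZVP and 22.6 kcal/mol at ωB97X-D/def2-TZVP. The blind forecast of 14.0 kcal/mol for the barrier in electronic energy above the complex of the two partners at ωB97X-D/def2-TZVP//B3LYP-D3(BJ)/def2-SVP in the gas phase lies 8.6 kcal/mol under the calculated value.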